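The bonds to make in `O=[C:8]=[C:7](F)F.CC(C)[C:9]#[CH:4]>>CC(C)[C:9]1=[CH:4][C:8](=O)[C:7]1(F)F` are C7-C9 and C8-C4. On the way, C7-C8 drops to a single bond, and C4-C9, drawn triple on the left, ends up drawn double on the right. As drawn, from left to right, this step is a [2+2] cycloaddition of a ketene with an alkyne to a cyclobutenone. Partner A is `O=[C:8]=[C:7](F)F`, which bears C7 and C8, and partner B is `[CH:4]#[C:9]C(C)C`, which bears C4 and C9.

Now the groups on the reacting atoms. C7 carries two fluorines and is double-bonded to C8, which also carries the oxygen. C9 carries the isopropyl group and C4 a hydrogen. The drawn product holds a four-membered ring with a ketone in it. For the bookkeeping on bonds, the bond orders are of Wiberg's kind, in the IAO basis and the charges are IAO charges, at B3LYP-D3(BJ)/def2-SVP. Does the ring close through both new bonds at one pace, or does one of them come on alone? Where on the path does the transition state sit?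

Start with distances. The calculation has lengths of 2.78 Å for C7-C9 and 1.96 Å for C8-C4 at the transition state. The path ends with C7-C9 measuring 1.52 Å at the product end of the path and C8-C4 measuring 1.49 Å. How far has each bond come by bond order? The two new bonds stand at C8-C4 with a bond order of 0.36 at the transition state and C7-C9 with a bond order of 0.08. The other two bonds in play stand at C7-C8 with a bond order of 1.48 and C4-C9 with a bond order of 2.47. Put as progress, C8-C4 has covered 34% of the way to its product bond order, and C7-C9 has covered 8% of the way to its product bond order. As for the sequence, along the path C7-C9 lags behind C8-C4. The path runs in two stages through a single transition state, with no minimum between them. On the position, on average the two forming bonds stand at 21% of their change in bond order at the transition state, and the transition state is early.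

Now the energies. Unless something else is named, an energy here is an electronic energy at ωB97M-V/def2-TZVP on geometries from B3LYP-D3(BJ)/def2-SVP in the gas phase and a barrier is counted from the separated molecules. Start with the cost of bending each partner into shape: the electronic distortion energy of partner B at B3LYP-D3(BJ)/def2-SVP in the gas phase, 2.6 kcal/mol, is smaller than that of partner A, 14.4 kcal/mol. The two distorted partners then meet with an electronic interaction energy of -15.9 kcal/mol between the two distorted partners at the transition state at B3LYP-D3(BJ)/def2-SVP in the gas phase. How high is the climb? The calculation gives a 5.4 kcal/mol barrier in electronic energy above the separated molecules at ωB97M-V/def2-TZVP//B3LYP-D3(BJ)/def2-SVP in the gas phase. The step ends at a -74.5 kcal/mol reaction energy in electronic energy between the separate, relaxed molecules of the two sides at ωB97M-V/def2-TZVP//B3LYP-D3(BJ)/def2-SVP in the gas phase.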